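The ring of atoms in which the bonds change is read from the reaction as drawn, `FC(F)(F)c1ccc([N:6]=[N+:8]=[N-:3])cc1.CC[C:4]#[C:2]C>>CC[c:4]1[n:6](-c2ccc(C(F)(F)F)cc2)[n:8][n:3][c:2]1C`: at the saddle point it has five members, N6, N8 and N3 from the azide and C4 and C2 from the alkyne.

What does the azide bring? A chain of three nitrogens stands on a benzene ring, and a trifluoromethyl group stands on the ring carbon opposite. N6 is the nitrogen joined to the benzene ring, N8 is the middle nitrogen with a formal positive charge, and N3 is the terminal nitrogen with a formal negative charge. N6-N8 and N8-N3 are both drawn as double bonds.

What does the alkyne bring? Its triple bond is C4-C2, between two carbons that carry no hydrogen. C4 bears an ethyl group and C2 a methyl group.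

Which atoms join? N6 binds C4 and N3 binds C2, so the two ends of the nitrogen chain close onto the two alkyne carbons. Two bonds form in this step and none breaks. N8 takes no new partner and stands between N6 and N3 in the product.

What does the product look like as drawn? It holds a triazole ring of three nitrogens and two carbons, with the benzene ring on N6, the ethyl group on C4 and the methyl group on C2. The ethyl group and the benzene ring therefore sit on neighbouring ring atoms. N6-N8 and N8-N3, double bonds in the azide, and C4-C2, a triple bond in the alkyne, are all ring bonds in the product. N8 and N3 carry no formal charge there. No atom leaves and no hydrogen moves: every atom of the two partners stands in the product.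

How high is the saddle point of this step?

Each number in a solvent rests on single points at the gas-phase geometries, in electronic energy at B3LYP-D3(BJ)/def2-SVP, and is set against the gas phase; the barrier is counted from the complex of the two partners; up to 0.5 kcal/mol counts as about the same.

The calculation finds a barrier of 21.8 kcal/mol in the gas phase.

For acetonitrile, the conductor-like model raises the barrier by 0.5 kcal/mol; SMD lowers it by 0.4 kcal/mol: both count as about the same as in the gas phase.

For toluene, the conductor-like model raises the barrier by 0.3 kcal/mol; SMD lowers it by 1.1 kcal/mol: the first counts as about the same as in the gas phase.

In the conductor-like model the barrier comes out about the same in acetonitrile and in toluene: 0.2 kcal/mol apart.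

By charge is meant the IAO charge.

The labelled atoms are N6, N8 and N3 of the azide and C4 and C2 of the alkyne, and the bonds that change at them are N6-C4 and N3-C2, which form, and N6-N8, N8-N3 and C4-C2, whose bond order goes down.

Signs aside, the labelled atoms bear 0.30 e less charge at the transition state than at the reactant end of the path.

In every 100 steps computed alike whose labelled atoms bear over 0.10 e less charge, signs aside, at the transition state, acetonitrile in the conductor-like model lowers the barrier in 31, raises it in 31 and leaves it about the same in 38: this step belongs to the 38 with about the same barrier; in SMD acetonitrile leaves this step's barrier about the same.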